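`C=[C:4]1[O:8][C:7](=O)[C@@:6]1(C)C(=O)N(C)C`

As drawn, a methyl group and a dimethylamide group sit on C6, a methylene group sits on C4, and a carbonyl oxygen sits on C7, in the step `C=[C:4]1[O:8][C:7](=O)[C@@:6]1(C)C(=O)N(C)C>>C=[C:4]=[C:6](C)C(=O)N(C)C.O=[C:7]=[O:8]`. As drawn, from left to right, this step is a loss of carbon dioxide from a 4-alkylidene beta-lactone to an allene.

The reactant holds a four-membered ring of three carbons and one oxygen. Within that ring, C4 is joined to O8 and to C6, and C7 is joined to O8 and to C6. A double bond links C4 to its methylene carbon, outside the ring. The dimethylamide group is attached to C6 through its carbonyl carbon, and its nitrogen carries two methyl groups. C6 bears no hydrogen. C7 is the carbonyl carbon of a cyclic ester, and O8 is the ester oxygen.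

The product side has two molecules. The allene `C=[C:4]=[C:6](C)C(=O)N(C)C` is a chain of three carbons, with C4 at its centre and C6 at one end. The second molecule, `O=[C:7]=[O:8]`, is carbon dioxide, and it contains C7 and O8. C6-C7 breaks, and O8-C4 breaks, both within the ring. No bond joins a new pair of atoms. C6-C4 rises to a double bond, and C7-O8 rises to a double bond.

The energies are electronic, in the gas phase; a reaction energy is the difference between the separate, relaxed molecules of the two sides; the geometries come from B3LYP-D3(BJ)/def2-SVP and stay the same at both levels. This step's reaction energy reads -3.2 kcal/mol at M06-2X/def2-TZVP and -1.1 kcal/mol at ωB97M-V/def2-TZVP: a shift of +2.1 kcal/mol. Within the class, over 60 counted steps, the same change of level shifts the reaction energy by +1.5 kcal/mol in the median, by +1.3 kcal/mol to +2.1 kcal/mol in eight of ten; among those counted, this step lies at the upper end of that span. With a further step of this class in hand, add 1.5 kcal/mol to the value at M06-2X/def2-TZVP, and the result estimates its reaction energy at ωB97M-V/def2-TZVP, with a margin of 0.6 kcal/mol, that span's farthest reach from its median; it is the shift's spread that the margin measures: how near either level comes to the true value is another matter. Applied to this step, the rule turns -3.2 kcal/mol into -1.7 kcal/mol (plus 1.5 kcal/mol), against -1.1 kcal/mol at ωB97M-V/def2-TZVP, 0.6 kcal/mol away, inside the margin.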